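The reaction `CC[N+:9](=[CH2:5])[O-:4].CC(=O)N=[C:2]=[S:7]>>CC[N:9]1[CH2:5][S:7]/[C:2](=N/C(C)=O)[O:4]1` has to make two bonds, C5-S7 and O4-C2, and no bond is drawn as breaking outright. C5-N9 drops to a single bond, and S7-C2 drops to a single bond. Of the two molecules, partner A is `[CH2:5]=[N+:9]([O-:4])CC`, which bears O4, C5 and N9, and partner B is `CC(=O)N=[C:2]=[S:7]`, which bears C2 and S7. The step drawn here, read from left to right, is a 1,3-dipolar cycloaddition of a nitrone to an isothiocyanate. This way round at the carbon-sulfur double bond is one of several ways in which these two partners could add: at either double bond of the isothiocyanate group, and either way round at each; calculation alone does not settle which way such partners take in an experiment.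

In the drawing, N9 carries an ethyl group and a formal positive charge, and O4 carries a formal negative charge. C2 is double-bonded to S7 and to a nitrogen that bears an acetyl group. The product `CC[N:9]1[CH2:5][S:7]/[C:2](=N/C(C)=O)[O:4]1` holds a ring of five atoms, N9, C5, S7, C2 and O4, and the nitrogen with the acetyl group stays outside that ring, on C2. How long are the two forming bonds at the saddle point? Which of them has come further, and where does the saddle point lie between the two ends of the path? Which partner gives electrons, and what does it cost to bend each partner into shape?

By bond order is meant the Wiberg bond order in the IAO basis, by charge the IAO charge, at B3LYP-D3(BJ)/def2-SVP. At the transition state the reacting atoms form a ring of five atoms, and the calculation finds 2.67 Å for C5-S7 and 1.75 Å for O4-C2 at the transition state, with a single imaginary frequency of 342i cm-1. At the transition state, O4-C2 is further along than C5-S7, and the bond order of O4-C2 at the transition state, 0.53, is larger than that of C5-S7, 0.27. Counted against the product, O4-C2 has covered 51% of the way to its product bond order at the transition state, and C5-S7 has covered 28% of the way to its product bond order. For the two drawn double bonds the optimised structure has C5-N9 with a bond order of 1.55 and S7-C2 with a bond order of 1.50. The two forming bonds have made 40% of their change in bond order on average, and the saddle point is early. Along the path the bonds change in one stage.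

The flow of electrons comes next: partner A has given up 0.26 e of charge at the transition state, and partner B has taken up 0.26 e of charge at the transition state. Of the two frontier-orbital pairings, the gap from the HOMO of partner A to the LUMO of partner B at B3LYP-D3(BJ)/def2-SVP, 4.2 eV, is smaller than the gap from the HOMO of partner B to the LUMO of partner A at B3LYP-D3(BJ)/def2-SVP, 6.7 eV.

The cost of bending the partners is the next question. Energies are given in electronic energy at ωB97M-V/def2-TZVP//B3LYP-D3(BJ)/def2-SVP in the gas phase, unless something else is named, and a barrier is counted from the separated molecules. For the two partners, the electronic distortion energy of partner B at B3LYP-D3(BJ)/def2-SVP in the gas phase, 23.4 kcal/mol, is larger than that of partner A, 8.1 kcal/mol. Against this cost stands an electronic interaction energy of -29.9 kcal/mol between the two distorted partners at the transition state at B3LYP-D3(BJ)/def2-SVP in the gas phase.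

How high is the climb, and where does the step end? The climb comes out as a barrier of 4.5 kcal/mol at ωB97M-V/def2-TZVP//B3LYP-D3(BJ)/def2-SVP in the gas phase, in electronic energy, above the separated molecules. The step ends with a -24.9 kcal/mol reaction energy at ωB97M-V/def2-TZVP//B3LYP-D3(BJ)/def2-SVP in the gas phase, in electronic energy, between the separate, relaxed molecules of the two sides.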